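The groups at the reacting atoms can be read from the reaction as drawn: `O=[C:6]([CH:9]=[N+:2]=[N-:5])[CH2:1]CC(F)F>>[N:5]#[N:2].O=[C:6]=[CH:9][CH2:1]CC(F)F`. As drawn, from left to right, this step is a Wolff rearrangement.

What sits on the three reacting carbons? C6 is a carbonyl carbon: it bears the oxygen by a double bond, and its two carbon neighbours are C9 and C1. C9 bears one hydrogen and the diazo group, to which it is joined through N2. C1 is a methylene carbon with two hydrogens, and from it the chain runs on through a further methylene to a difluoromethyl group. The bonds of that chain beyond C1 stay as drawn on both sides of the arrow.

How is the diazo group drawn? N2 stands between C9 and N5, with a double bond to each. N2 carries a formal positive charge and N5 a formal negative charge, and the molecule as a whole is neutral.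

Which bonds break? Two do. C9-N2 breaks, so the two nitrogen atoms part from the carbon skeleton as one molecule. C1-C6 breaks as well, so C6 gives up the chain that it bore.

Which bond forms? One does: C1-C9 forms. The chain now stands on C9, and every carbon of the reactant remains in the one carbon product.

What is new in the products? N2-N5 rises to a triple bond, in dinitrogen `N#N`, which bears neither formal charge. C6-C9 rises to a double bond, in the ketene `O=[C:6]=[CH:9][CH2:1]CC(F)F`. There C6 bears two double bonds, one to the oxygen and one to C9, and C9 bears its hydrogen and C1.

In this class one molecule passes through the saddle point; level, geometries and harmonic frequencies: B3LYP-D3(BJ)/def2-SVP, gas phase; both barriers count from the reactant at its lowest located minimum.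

Vibrations keep half a quantum each even at absolute zero: the zero-point energy; its change on the way to the saddle point goes into the barrier.

In electronic energy 45.3 kcal/mol, with zero-point energy 41.5 kcal/mol: this reaction's correction comes to -3.8 kcal/mol.

104 reactions counted for the class: a median correction of -3.6 kcal/mol, four in five between -3.9 kcal/mol and -3.3 kcal/mol.

A margin of 0.3 kcal/mol around the electronic barrier less 3.6 kcal/mol took in at least four in five of these reactions: keep it for a further reaction.

Here: 45.3 kcal/mol less 3.6 kcal/mol leaves 41.7 kcal/mol, against 41.5 kcal/mol computed: 0.2 kcal/mol apart, inside the margin. This step's electronic barrier is better taken from ωB97M-V/def2-TZVP, which on the same geometries gives 33.6 kcal/mol.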